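`N#CC/[CH:7]=[CH:8]/[CH2:2][B:6](Cl)Cl>>N#CC[C@H:7]([CH:8]=[CH2:2])[B:6](Cl)Cl`

`C[Si](C)(C)/[CH:7]=[CH:8]/[CH2:2][B:6](Cl)Cl>>C[Si](C)(C)[C@H:7]([CH:8]=[CH2:2])[B:6](Cl)Cl`

Each of the two reactions drawn here, read from left to right, is a 1,3-borotropic shift of an allylboron compound.

Same in both: boron B6, carrying two chlorines, sits on the methylene carbon C2 at one end of the three-carbon chain C2, C8, C7, and the double bond of the chain lies between C8 and C7. The bond changes are shared too. B6-C7 forms and B6-C2 breaks, so boron ends up at the other end of the chain. C2-C8 rises to a double bond, and C8-C7 drops to a single bond. Both chlorines stay on B6.

The one thing that differs is the group on C7. In the cyanomethyl member it is a methylene carbon bearing a cyano group, and that methylene carbon is bonded directly to C7. In the trimethylsilyl member it is a silicon atom bearing three methyl groups, and the silicon is bonded directly to C7. So the varied group stands on the atom that gains the bond to boron, next to C8 and two bonds away from C2.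

Each product has a vinyl unit, C8 and C2, with C2 as its methylene end. C7 now carries hydrogen, the varied group, B6 and C8, which makes it a stereocentre, drawn as one configuration in each product.

The geometries come from the gas phase for both media; both members' barriers are counted from the reactant at its lowest located minimum; at 1.0 kcal/mol or less a gap counts as too close to call; all barriers here are electronic energies from one level, B3LYP-D3(BJ)/def2-SVP.

The barriers in the gas phase are 24.7 kcal/mol for the cyanomethyl member and 21.2 kcal/mol for the trimethylsilyl member; between the two lies a gap of 3.5 kcal/mol, the trimethylsilyl member being the lower.

The cyanomethyl member's barrier stands at 22.1 kcal/mol and the trimethylsilyl member's at 18.4 kcal/mol in a conductor-like polarizable continuum model of acetonitrile: the trimethylsilyl member has the lower barrier, by 3.7 kcal/mol.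

Between the gas phase and the conductor-like model of acetonitrile the two barriers move by -2.6 kcal/mol (the cyanomethyl member) and -2.8 kcal/mol (the trimethylsilyl member); the gap between the two, counted as the trimethylsilyl member's barrier less the cyanomethyl member's, changes from -3.5 kcal/mol to -3.7 kcal/mol, by 0.2 kcal/mol.

Across 130 counted pairs of 95 reactions in this class, a barrier's move has a median size of 2.6 kcal/mol, a gap's move one of 0.3 kcal/mol, and eight of ten gaps move by no more than 0.5 kcal/mol; among the 88 pairs with a called gap in the gas phase the order is the same in the conductor-like model of acetonitrile for 82, the other way round for none and too close to call for 6; this pair is one of those counted.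

With a further pair of the class in view, the gap in the conductor-like model of acetonitrile is usually found within 0.5 kcal/mol of the gap in the gas phase; against a gap's 0.3 kcal/mol, a barrier's own median move is 2.6 kcal/mol: twice as much or more; these numbers leave aside how near the continuum model comes to the truth.

This pair's own move of the gap, 0.2 kcal/mol, lies within the 0.5 kcal/mol that covers eight cases of ten; the order of the two holds, with the trimethylsilyl member the lower in the gas phase as in the conductor-like model of acetonitrile.

How often such an estimate holds was counted on some computed cases of the class; for further cases it may hold less often.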